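`C/[CH:1]=[O+:9]/[O-:4].O=C[C:3](Br)=[CH2:6]`

Notes for later, this one cycloaddition, starting from the drawing. On the left partner, C1 carries a methyl group and one hydrogen and is double-bonded to the middle oxygen O9, which has the formal positive charge. O9 carries the terminal oxygen O4, which has the formal negative charge. On the other partner, C3 carries a bromine and a formyl group and is double-bonded to the methylene end C6. The step as drawn: `C/[CH:1]=[O+:9]/[O-:4].O=C[C:3](Br)=[CH2:6]>>C[C@H:1]1[O:9][O:4][C@:3](Br)(C=O)[CH2:6]1`

The step drawn here, read from left to right, is a 1,3-dipolar cycloaddition of a carbonyl oxide to an alkene.

Two bonds form: C1-C6 joins the methyl-bearing carbon to the methylene end, and O4-C3 joins the terminal oxygen to the carbon with bromine and formyl. C1-O9 drops to a single bond, and C6-C3 drops to a single bond. The product as drawn has a five-membered ring with two neighbouring oxygens. Reading round it: C1, O9, O4, C3, C6, and back to C1. The formal charges on O9 and O4 are gone, and C1 and C3 are both stereocentres in the drawn product. The calculation has the transition state exo, with formyl as the reference group, and s-cis.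

Now the path. What follows is electronic energy at B3LYP-D3(BJ)/def2-SVP in the gas phase wherever nothing else is named, with each barrier counted from the complex of the two partners. For the bonds, the bond orders are of Wiberg's kind, in the IAO basis and the charges are IAO charges.

The atoms to watch are the pairs C1, C6 and O4, C3. 2% into the stretch of the path in which the bonds change, the electronic energy at B3LYP-D3(BJ)/def2-SVP in the gas phase stands at 1.0 kcal/mol above the complex of the two partners; C1-C6 is 2.62 Å long (bond order 0.10), O4-C3 is 2.61 Å long (0.07).

Where does the transition state lie? The transition state lies at 24% of the stretch of the path in which the bonds change.

How far have the bond changes come at that point? Judged by how far the bond changes have come at the transition state, 18% on average (under 40% early, over 60% late), the transition state is early; the per cent of the stretch says where it lies on the way, which is another measure.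

How high is the barrier? The climb comes out as a 2.0 kcal/mol barrier in electronic energy above the complex of the two partners at B3LYP-D3(BJ)/def2-SVP in the gas phase. Beside it stands a 4.1 kcal/mol barrier in electronic energy above the complex of the two partners at ωB97M-V/def2-TZVP//B3LYP-D3(BJ)/def2-SVP in the gas phase.

Do C1-C6 and O4-C3 change together or one after the other? Along the path C1-C6 changes before O4-C3. C1-C6 reaches half of its change at 41% of the stretch of the path in which the bonds change; O4-C3 reaches half of its change at 63% of that stretch. The path has a single stage.

Now the same four atoms again, C1, C6, O4 and C3, in the closing part of the stretch. 96% into the stretch of the path in which the bonds change, the electronic energy at B3LYP-D3(BJ)/def2-SVP in the gas phase stands at 45.5 kcal/mol below the complex of the two partners; C1-C6 is 1.55 Å long (bond order 0.97), O4-C3 is 1.53 Å long (0.90).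

At 96% of that stretch the path is not yet at its end: the energy there lies 8.2 kcal/mol above the minimum at the product end of the path. Over the whole path the calculation gives a -53.7 kcal/mol reaction energy in electronic energy between the minima at the two ends of the path at B3LYP-D3(BJ)/def2-SVP in the gas phase.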